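Question: for the ring closure `C[N:7]=[N+:1]=[CH-:6].O[C:5]#[CH:3]>>C[n:7]1[cH:3][c:5](O)[cH:6][n:1]1`, what did a forecast made from the structures alone say about the barrier, the two new bond lengths and the look of the transition state, and what does the calculation say to each?

The forecaster could see the drawn structures, the list of bonds that change, and the level and medium for which an answer was wanted. It could see no computed energy, length, bond order or charge. The drawings show this much. Partner A is `[CH-:6]=[N+:1]=[N:7]C`, which bears N1, C6 and N7, and partner B is `[CH:3]#[C:5]O`, which bears C3 and C5. C6 carries the formal negative charge and N1 the formal positive one, N7 bears the methyl group, and C5 bears the hydroxyl group while C3 is the end of the alkyne that carries a hydrogen. C5-C6 forms and N7-C3 forms, so a five-membered ring results in `Cn1cc(O)cn1`. At the transition state the reacting atoms form a ring of five atoms.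

The forecaster reasoned that the carbanion-like end C6 would be the nucleophilic terminus of its molecule and would seek the alkyne carbon that is poorer in electrons. It thought that the hydroxyl group pushes electron density toward the distal carbon C3, and that C5 would therefore be the carbon left for attack. The forecaster concluded that the carbon-carbon contact should be the shorter of the two at the saddle point. It reasoned that the nitrogen end would be the weaker partner and that the methyl group on N7 would delay the carbon-nitrogen bond further. On the barrier, the forecaster argued that the hydroxyl group should be a mismatch for an electron-rich dipole and would push the barrier up somewhat, but it thought that the nucleophilic strength of the dipole would keep the value down. The forecaster expected an early transition state with long forming bonds, since it assumed an exothermic cycloaddition.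

Now the calculation, starting with the geometry. The optimised saddle point has C5-C6 at 2.31 Å at the transition state. On this carbon-carbon distance, the forecast of 2.22 Å for C5-C6 was 0.09 Å too short, which counts as a hit. The second contact of the same structure is N7-C3 at 2.41 Å. The forecast of 2.62 Å for N7-C3 was 0.21 Å too long. For reference, the ring at the end of the path shows C5-C6 at 1.42 Å at the product end of the path and N7-C3 at 1.37 Å.

How far have the bonds come at that point? A word on conventions: the charges are IAO charges and the bond orders are of Wiberg's kind, in the IAO basis, at B3LYP-D3(BJ)/def2-SVP. In the calculation, C5-C6 has made 19% of its change in bond order at the transition state, and N7-C3 has made 15% of its change in bond order. On average the two forming bonds stand at 17% of their change in bond order. As to where the saddle point lies on the way, the blind forecast that the transition state would be early holds: this is an early transition state.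

What remains is the height of the climb. For the energies, the level is ωB97M-V/def2-TZVP//B3LYP-D3(BJ)/def2-SVP in the gas phase and the energies are given in electronic energy, unless something else is named; a barrier is counted from the complex of the two partners. The two molecules must be bent before they can bond, and the electronic distortion energy of partner A at B3LYP-D3(BJ)/def2-SVP in the gas phase, 10.9 kcal/mol, is larger than that of partner B, 7.0 kcal/mol. The whole step ends with a reaction energy in electronic energy between the minima at the two ends of the path at ωB97M-V/def2-TZVP//B3LYP-D3(BJ)/def2-SVP in the gas phase that comes to -107.0 kcal/mol. A second functional on the same structures yields a barrier of 20.6 kcal/mol in electronic energy above the complex of the two partners at M06-2X/def2-TZVP//B3LYP-D3(BJ)/def2-SVP in the gas phase. The reference calculation arrives at a barrier of 19.2 kcal/mol in electronic energy above the complex of the two partners at ωB97M-V/def2-TZVP//B3LYP-D3(BJ)/def2-SVP in the gas phase. Set against that value, the blind forecast of 11.0 kcal/mol for the barrier in electronic energy above the complex of the two partners at ωB97M-V/def2-TZVP//B3LYP-D3(BJ)/def2-SVP in the gas phase was 8.2 kcal/mol too low.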